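The forecaster saw the structures of this step, the two bonds that change and the conditions of the calculation, and none of its numbers. The step as drawn is `C1[C@@H]([N:1](CCC[CH2:3][Br:8])CNC)CCN1c1cc(ccc1)-c1c(c2c(c([nH]s2)=O)c([nH]1)=O)CC>>O=c1c2c(c(c([nH]c2=O)-c2cccc(N3CC[C@H]([N+:1]4(CCC[CH2:3]4)CNC)C3)c2)CC)s[nH]1.[Br-:8]`. The drawing shows a displacement of bromide by an amine of the same chain, which closes a ring. The reactant is a neutral molecule with a four-carbon chain that ends in bromine. The product holds a five-membered ring with a positively charged nitrogen, beside a bromide ion. The bond N1-C3 forms and C3-Br8 breaks.

The forecaster reasoned that a neutral molecule would be turning into a separated ion pair in the gas phase. It thought that only the attraction between the developing ammonium centre and the departing bromide would support that charge. This charge separation should raise the barrier. Several features should offset this cost. Closure of a five-membered ring was thought to be favourable, though the tether would prevent a perfectly linear arrangement of N1, C3 and Br8. The forecaster expected N1 to be a fairly nucleophilic amine and bromide to be a good leaving group. The forecaster also reasoned that the amine hydrogen on the side arm could reach the departing bromide and ease the growing negative charge. It concluded that the transition state would be late and charge-separated, with C3-Br8 substantially stretched and N1-C3 fairly well formed but longer than in the product.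

A neural network potential named OrbMol v2 yielded both energies and geometries. Numbers mean gas-phase electronic energy, measured from the starting minimum. The step costs a barrier of 28.6 kcal/mol. The blind forecast of 25.0 kcal/mol for the barrier came out 3.6 kcal/mol too low. For the overall step the calculation arrives at a reaction energy of -4.7 kcal/mol, from the first minimum to the last, with the products still together as an ion pair. The path was followed from a single starting conformer.

Now the two changing bonds. The Wiberg bond orders were taken from GFN2-xTB. Across them the calculation gives an N1-C3 bond order of 0.36 in the transition structure and a C3-Br8 bond order of 0.51. On the nitrogen side the geometry shows N1-C3 of length 2.00 Å in the transition structure. The guess of 2.08 Å for N1-C3 came out 0.08 Å too long. The closed ring has N1-C3 measuring 1.53 Å at the product end. The bromine side shows C3-Br8 at 1.95 Å at the reactant end of the path and C3-Br8 at 2.55 Å at the transition state. The guess of 2.55 Å for C3-Br8 came out right to the printed digit. The potential aims to copy ωB97M-V with def2-TZVPD.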